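`CC(C)[C:6](=[S:2])[O:3][c:4]1ccccc1`

Bonds first: C4-S2 has to form and C4-O3 has to break, and I read both off the drawing `CC(C)[C:6](=[S:2])[O:3][c:4]1ccccc1>>CC(C)[C:6]([S:2][c:4]1ccccc1)=[O:3]`. The ring carbon C4 starts on O3 and ends on S2. The step drawn here, read from left to right, is a 1,3 shift of an aryl group from oxygen to sulfur in O-aryl thiono compounds. I check what else must change. C6 carries S2 as a double bond on the left and O3 as a double bond on the right. O3-C6 rises to a double bond. C6-S2 drops to a single bond. The isopropyl group stays on C6 and takes no part in the bond changes.

That gives me three questions. How high is the saddle point on this path? How does that number move from one kind of energy to the next? And from which minimum do I count it?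

I fix my convention now: unless the sentence names something else, read every energy as electronic energy at ωB97M-V/def2-TZVP on geometries from B3LYP-D3(BJ)/def2-SVP in the gas phase and every barrier as measured from the reactant at its lowest located minimum. I start with the bare electronic energy, where the calculation gives a barrier of 43.7 kcal/mol at ωB97M-V/def2-TZVP//B3LYP-D3(BJ)/def2-SVP in the gas phase, in electronic energy, above the reactant at its lowest located minimum.

Now I walk through the kinds of energy, one at a time. I add the zero-point term and have a barrier of 42.0 kcal/mol at ωB97M-V/def2-TZVP//B3LYP-D3(BJ)/def2-SVP in the gas phase, in electronic energy with zero-point energy, above the reactant at its lowest located minimum. The enthalpy of activation is the enthalpy difference between the transition state and the reactant. For this step I write down a barrier of 42.0 kcal/mol at ωB97M-V/def2-TZVP//B3LYP-D3(BJ)/def2-SVP in the gas phase, in enthalpy, above the reactant at its lowest located minimum. Free energy comes next, and here I note a barrier of 42.4 kcal/mol at ωB97M-V/def2-TZVP//B3LYP-D3(BJ)/def2-SVP in the gas phase, in free energy (harmonic, 1 atm), above the reactant at its lowest located minimum. I change the treatment of the low modes and get a barrier of 42.1 kcal/mol at ωB97M-V/def2-TZVP//B3LYP-D3(BJ)/def2-SVP in the gas phase, in free energy (low modes after Grimme, 1 atm), above the reactant at its lowest located minimum.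

The standard state is my next variable. With harmonic modes I take a barrier of 42.4 kcal/mol at ωB97M-V/def2-TZVP//B3LYP-D3(BJ)/def2-SVP in the gas phase, in free energy (harmonic, 1 M), above the reactant at its lowest located minimum. With the low-mode treatment I take a barrier of 42.1 kcal/mol at ωB97M-V/def2-TZVP//B3LYP-D3(BJ)/def2-SVP in the gas phase, in free energy (low modes after Grimme, 1 M), above the reactant at its lowest located minimum.

On to the starting point. The reactant is one molecule, so I have two partners to separate in neither direction. Two zeros remain for me to compare: the reactant at its lowest located minimum and the minimum at the reactant end of the path. I have used the first one throughout. From the second, the calculation has a barrier of 43.7 kcal/mol at ωB97M-V/def2-TZVP//B3LYP-D3(BJ)/def2-SVP in the gas phase, in electronic energy, above the minimum at the reactant end of the path.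

Where does the step lead? The path ends with a -11.0 kcal/mol reaction energy at ωB97M-V/def2-TZVP//B3LYP-D3(BJ)/def2-SVP in the gas phase, in electronic energy, between the minima at the two ends of the path. The geometry method has a -9.9 kcal/mol reaction energy at B3LYP-D3(BJ)/def2-SVP in the gas phase, in electronic energy, between the minima at the two ends of the path.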